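The nitrone `CC(=O)/[CH:3]=[N+:9](/C)[O-:6]` has three atoms in a row that can react: C3, N9 and O6. C3 carries a hydrogen and an acetyl group, whose carbonyl carbon is bonded straight to it. N9 carries a methyl group and a formal positive charge, and a double bond joins it to C3. O6 carries a formal negative charge and no other group at all.

Its partner, the alkyne `c1ccc(C[C:1]#[CH:5])nc1`, has a triple bond between C1 and C5. C5 is the terminal carbon and bears a hydrogen. C1 bears a methylene group, and that methylene is attached to a pyridine ring at the carbon beside the ring nitrogen. The pyridine ring stands outside the bonds that change.

What can these two molecules do with each other? The ends of the three-atom unit, C3 and O6, can each bond to one alkyne carbon, and a ring of five atoms closes through C3, N9, O6, C1 and C5. There are two ways to pair the ends. On the substituted carbon at oxygen path, C3-C5 forms and O6-C1 forms: `CC(=O)/[CH:3]=[N+:9](/C)[O-:6].c1ccc(C[C:1]#[CH:5])nc1>>CC(=O)[C@H:3]1[N:9](C)[O:6][C:1](Cc2ccccn2)=[CH:5]1`. On the substituted carbon at carbon path, C3-C1 forms and O6-C5 forms: `CC(=O)/[CH:3]=[N+:9](/C)[O-:6].c1ccc(C[C:1]#[CH:5])nc1>>CC(=O)[C@@H:3]1[N:9](C)[O:6][CH:5]=[C:1]1Cc1ccccn1`. In both, C3-N9 drops to a single bond and the triple bond of the alkyne becomes the double bond of the ring. The pyridylmethyl arm ends up beside O6 in one product and beside C3 in the other, and the acetyl group stays on C3 in both.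

Which pairing should have the lower barrier, judging from the structures alone? The forecaster reasoned that the acetyl group would pull electron density out of the nitrone and leave the larger lobe of its empty orbital on C3. The forecaster reasoned that the pyridylmethyl group would be a weak alkyl donor and put the larger lobe of the alkyne's filled orbital on C5. It reasoned that the best overlap would then join C5 to C3 and C1 to O6. The forecaster thought that the arm on C1 would press against the acetyl-bearing C3 on the other path, and that C1 would sit more freely beside the bare O6. The forecaster expected that the substituted carbon at oxygen path would have the lower barrier.

Here the level is ωB97M-V/def2-TZVP//B3LYP-D3(BJ)/def2-SVP in the gas phase, energies are told in electronic energy and a barrier is measured from the separated molecules, save where something else is named. The blind forecast that the substituted carbon at oxygen path would have the lower barrier does not hold: the barrier in electronic energy above the separated molecules at ωB97M-V/def2-TZVP//B3LYP-D3(BJ)/def2-SVP in the gas phase on the substituted carbon at carbon path, 11.5 kcal/mol, and that on the substituted carbon at oxygen path, 10.8 kcal/mol, are about the same.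

What do the two saddle points look like? The bond orders are of Wiberg's kind, in the IAO basis, at B3LYP-D3(BJ)/def2-SVP. At each transition state the reacting atoms form a ring of five atoms, and the acetyl group is s-trans.

Take the pairing of C3 with C5. C3-C5 has made 35% of its change in bond order at the transition state of the substituted carbon at oxygen path, and O6-C1 has made 28% of its change in bond order.

The other pairing brings C3 to C1. C3-C1 has made 32% of its change in bond order at the transition state of the substituted carbon at carbon path, and O6-C5 has made 35% of its change in bond order. O6-C5 and C3-C1 are about equally far along at the transition state of the substituted carbon at carbon path.

How far apart do the two barriers stand? The barrier in electronic energy above the separated molecules at ωB97M-V/def2-TZVP//B3LYP-D3(BJ)/def2-SVP in the gas phase of the substituted carbon at oxygen path and that of the substituted carbon at carbon path lie 0.7 kcal/mol apart, which counts as about the same. The substituted carbon at oxygen path and the substituted carbon at carbon path lie too close to name a winner.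

How far have the forming bonds come, taken as a pair? The mean share of their change in bond order that the two forming bonds have made at the transition state of the substituted carbon at carbon path, 33%, and that at the transition state of the substituted carbon at oxygen path, 32%, are about the same. The transition state is early in both paths.

And how evenly do the two forming bonds share the change? The synchronicity at the transition state of the substituted carbon at oxygen path, 0.90, is smaller than that at the transition state of the substituted carbon at carbon path, 0.97.

What reaction energy does each ring product come to? The reaction energy in electronic energy between the separate, relaxed molecules of the two sides at ωB97M-V/def2-TZVP//B3LYP-D3(BJ)/def2-SVP in the gas phase on the substituted carbon at carbon path, -50.3 kcal/mol, is higher than that on the substituted carbon at oxygen path, -51.5 kcal/mol.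

And how do the two barriers stand at the level of the geometries themselves? The barrier in electronic energy above the separated molecules at B3LYP-D3(BJ)/def2-SVP in the gas phase on the substituted carbon at carbon path, 6.5 kcal/mol, and that on the substituted carbon at oxygen path, 7.0 kcal/mol, are about the same.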